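`C[C:5]1(C)[O:9][C:3]12NC[NH:4]2`

Exam question: C5-N4 has to be made and C5-O9 and N4-C3 have to be broken in `C[C:5]1(C)[O:9][C:3]12NC[NH:4]2>>C[C:5]1(C)[NH:4]CN[C:3]1=[O:9]`; what barrier does the calculation give for this step, and what does that say for a next step of its kind? This step is classed by the bonds that change in it: a carbon-nitrogen bond forms, a carbon-nitrogen bond breaks, a carbon-oxygen bond breaks and a carbon-oxygen single bond becomes a double bond; the other members are steps that start from one molecule, taken from two public data sets and computed anew, that share this pattern. Of a structure only the changing bonds, and which of them have an atom in common, decide on membership; 10 non-hydrogen atoms is the largest member's size. The reactant `C[C:5]1(C)[O:9][C:3]12NC[NH:4]2` is a spiro compound with C3 as the shared atom. One ring is an epoxide of three members, C3, O9 and C5; the other has four members, C3, N4, a methylene carbon and an unlabelled nitrogen. C5 carries two methyl groups beside O9 and C3. C3 carries no hydrogen, and its four single bonds go to O9, C5, N4 and the unlabelled nitrogen. N4 and the unlabelled nitrogen each carry one hydrogen. In the step, N4 trades its bond to C3 for one to C5. With C5-O9 broken, O9 stays on C3 alone, and C3-O9 rises to a double bond. The reacting atoms C5, N4, C3 and O9 form a ring of four atoms at the saddle point. New in the product `C[C:5]1(C)[NH:4]CN[C:3]1=[O:9]` is a five-membered ring of C5, N4, the methylene carbon, the unlabelled nitrogen and C3: C3 is now the carbonyl carbon of an amide group, and C5 bears N4 in place of O9. Barriers from the minimum at the reactant end of the path, in electronic energy, in the gas phase, on geometries optimised at B3LYP-D3(BJ)/def2-SVP. Between M06-2X/def2-TZVP and ωB97M-V/def2-TZVP this step's barrier moves by -3.2 kcal/mol: from 47.9 kcal/mol to 44.7 kcal/mol. The class's own record, 128 steps computed alike: a median move of -2.5 kcal/mol, eight of ten from -3.8 kcal/mol to -1.5 kcal/mol: this step lies inside that span. What to allow for on a next step of this class computed alike: 1.3 kcal/mol around the barrier at M06-2X/def2-TZVP with the class's median added, as in eight of ten or more of these steps. With nothing added this step's barriers at M06-2X/def2-TZVP and at ωB97M-V/def2-TZVP lie 3.2 kcal/mol apart; once the median is added the distance is 0.7 kcal/mol (the sum: 45.4 kcal/mol): within the allowance. This step is itself among the 128 steps counted.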